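The forecaster thought first that closing a four-membered ring from two pi bonds should cost a great deal of energy. It reasoned that the four reacting atoms could not find good overlap at both new bonds at once, and that the barrier should therefore be high. The forecaster argued that the hydroxy group would push electron density onto the methyl-bearing carbon of the enol, so that this carbon should be the attacking one. The forecaster judged that the amino group of the other partner would leave the cyano carbon as the site to be attacked and the cyano nitrogen as the richer end. One would then expect the carbon-carbon contact to be the tighter of the two at the transition state, while the carbon-nitrogen contact was expected to stay long. The forecaster thought that the two donor groups would bring the barrier down somewhat, but it reasoned that this help would be limited with no solvent around to support separated charge. The forecaster assumed a reaction energy near zero or a shade below, so it expected a transition state that would be neither early nor late but central.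

Now the structures as drawn. The reactants are the enol `C/[CH:7]=[CH:5]\O` and the cyanamide `N[C:1]#[N:4]`, and the product is the ring `C[CH:7]1[C:1](N)=[N:4][CH:5]1O`. C7 carries the methyl group and C5 the hydroxy group; C1 carries the amino group and is triply bonded to N4. Two bonds are new in the product: C7-C1 forms, and C5-N4 forms. C5-C7 drops to a single bond, and C1-N4 drops to a double bond. The four labelled atoms make up the ring at the saddle point.

The geometry comes next. The calculation places the two contacts at 1.63 Å for C7-C1 and 2.33 Å for C5-N4 at the transition state. A word on the bookkeeping: charges are IAO charges and bond orders are Wiberg bond orders in the IAO basis, at B3LYP-D3(BJ)/def2-SVP on the data set's geometries. For the carbon-carbon contact the calculation gives a bond order of 0.73 for C7-C1 at the transition state, and for the carbon-nitrogen contact a bond order of 0.24 for C5-N4. The two old pi bonds show a bond order of 1.08 for C5-C7 and a bond order of 1.85 for C1-N4. On how far the ring closure has come as a whole: on average the two forming bonds stand at 49% of their change in bond order. The charges tell where the electrons sit in this picture: the calculation gives a charge of -0.20 e on C7 and a charge of 0.26 e on C5 on the enol side. On the cyanamide side it gives a charge of -0.58 e on N4 and a charge of 0.22 e on C1.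

Then the energies, with their convention: barriers are counted from the separate reactants, each as the data set optimised it on its own; unless something else is named they are given in electronic energy, in the gas phase, at B3LYP-D3/TZVP. Bond orders and charges are ours, at B3LYP-D3(BJ)/def2-SVP on the geometries of the RGD1 data set; the energies are that set's own, at B3LYP-D3/TZVP; the set assigned the saddle point to this reaction with a trained classifier, and it reports no path followed from it at a DFT level. For the ring closure the calculation gives a barrier in electronic energy at B3LYP-D3/TZVP in the gas phase (above the separate reactants, each as the data set optimised it on its own) that comes to 51.1 kcal/mol. For the balance between the two sides it gives a reaction energy in electronic energy at B3LYP-D3/TZVP in the gas phase (between the molecules of the two sides, each as the data set optimised it on its own) that comes to -9.8 kcal/mol. At this level the reaction is further downhill than the forecaster assumed. Opening the ring again has a 60.9 kcal/mol reverse barrier in electronic energy at B3LYP-D3/TZVP in the gas phase (above the product as the data set optimised it on its own).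

That leaves the verdicts, item by item. On the carbon-carbon contact: the blind forecast of 2.05 Å for C7-C1 at the transition state came out 0.42 Å too long. On the carbon-nitrogen contact: the forecast of 2.35 Å for C5-N4 came out 0.02 Å too long, which counts as a hit. On the position of the saddle point: the blind forecast that the transition state would be central holds: the transition state is central. On the height of the barrier: the blind forecast of 37.0 kcal/mol for the barrier in electronic energy at B3LYP-D3/TZVP in the gas phase (above the separate reactants, each as the data set optimised it on its own) came out 14.1 kcal/mol too low.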